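To the forecaster only the structures were open, with the bonds that change. Every number of the calculation stayed out of its sight. The drawing shows `C[N:8]=[N+:7]=[N-:5].C[C:1]#[C:4]c1ccccc1Cl>>C[n:8]1[n:7][n:5][c:4](-c2ccccc2Cl)[c:1]1C`.

The step drawn here, read from left to right, is a 1,3-dipolar cycloaddition of an azide to an alkyne.

Partner A is `C[N:8]=[N+:7]=[N-:5]`, which bears N5, N7 and N8, and partner B is `C[C:1]#[C:4]c1ccccc1Cl`, which bears C1 and C4. N8-C1 and N5-C4 form, and the product has a ring of five atoms: N8, N7, N5, C4 and C1. C1 carries a methyl group, C4 the ortho-chlorophenyl ring, and N8 another methyl group.

How high should the barrier be? The forecaster reasoned that both ends of the alkyne were substituted and that no strongly withdrawing group activated the triple bond. It thought the ortho chlorine twisted the aryl ring and that this ring offered little electronic help. The forecaster judged the methyl on the alkyne a mild donor and the azide an unactivated dipole. The forecaster inferred its figure for the barrier from these features together.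

How long should the forming bonds be at the transition state? The forecaster pictured both as partial bonds, with a length guessed for each. The forecaster reasoned that the drawn regiochemistry placed the two methyl groups adjacent. It inferred that N8-C1 should be the tighter contact and N5-C4 the looser one.

What should the transition state look like as a whole? The forecaster expected a central transition state, about midway between the separated partners and the ring.

How many stages does the path have in the calculation? The path runs in one stage.

Where do the two contacts stand at the saddle point? The optimised structure has an N8-C1 distance of 2.14 Å at the transition state. The forecast of 2.20 Å for N8-C1 proved 0.06 Å too long, which counts as a hit. The other contact comes in at an N5-C4 distance of 2.24 Å. The forecast of 2.30 Å for N5-C4 proved 0.06 Å too long, which counts as a hit. N5-C4 at the transition state, 2.24 Å, is longer than N8-C1, 2.14 Å. For scale, the product has an N8-C1 distance of 1.36 Å at the product end of the path and an N5-C4 distance of 1.37 Å.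

How far have the bonds come at that point? By bond order is meant the Wiberg bond order in the IAO basis, by charge the IAO charge, at B3LYP-D3(BJ)/def2-SVP. The two new contacts carry an N8-C1 bond order of 0.30 at the transition state and an N5-C4 bond order of 0.27. In the azide chain and the triple bond, the calculation has an N8-N7 bond order of 1.44, an N7-N5 bond order of 2.14 and a C1-C4 bond order of 2.42. N8-C1 stands at 24% of its change in bond order, and N5-C4 stands at 20% of its change in bond order. On average the two forming bonds stand at 22% of their change in bond order. At the transition state, N8-C1 and N5-C4 are about equally far along. The blind forecast that the transition state would be central does not hold: the transition state is early.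

Does charge pass between the molecules on the way up? The saddle point has a net charge of 0.02 e on partner A at the transition state and a net charge of -0.02 e on partner B at the transition state.

Which pair of frontier orbitals stands nearer in energy? The gap from the HOMO of partner B to the LUMO of partner A at B3LYP-D3(BJ)/def2-SVP, 5.5 eV, is smaller than the gap from the HOMO of partner A to the LUMO of partner B at B3LYP-D3(BJ)/def2-SVP, 5.9 eV.

What does the step yield overall? The level is ωB97M-V/def2-TZVP//B3LYP-D3(BJ)/def2-SVP in the gas phase, the energies are given in electronic energy and a barrier is counted from the complex of the two partners, unless something else is named. For the whole step the calculation has a -69.3 kcal/mol reaction energy between the minima at the two ends of the path, in electronic energy at ωB97M-V/def2-TZVP//B3LYP-D3(BJ)/def2-SVP in the gas phase.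

What does it cost to bend the two molecules into shape for the saddle point? The electronic distortion energy of partner A at B3LYP-D3(BJ)/def2-SVP in the gas phase, 18.2 kcal/mol, is larger than that of partner B, 10.9 kcal/mol. Against this stands an electronic interaction energy of -12.9 kcal/mol between the two distorted partners at the transition state at B3LYP-D3(BJ)/def2-SVP in the gas phase. The 18.2 kcal/mol of electronic energy to distort partner A, the 10.9 kcal/mol of electronic energy to distort partner B and the electronic interaction energy of -12.9 kcal/mol between them add up to the barrier of 16.2 kcal/mol in electronic energy above the separated molecules at B3LYP-D3(BJ)/def2-SVP in the gas phase.

How high, then, is the climb that the forecaster was asked about? The climb comes out as a 26.3 kcal/mol barrier above the complex of the two partners, in electronic energy at ωB97M-V/def2-TZVP//B3LYP-D3(BJ)/def2-SVP in the gas phase. The blind forecast of 26.0 kcal/mol for the barrier in electronic energy above the complex of the two partners at ωB97M-V/def2-TZVP//B3LYP-D3(BJ)/def2-SVP in the gas phase proved 0.3 kcal/mol too low, which counts as a hit.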